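`N#C/[CH:1]=[CH:9]/[CH:4]=[CH2:3].CC(C)[CH:6]=[O:5]>>CC(C)[C@@H:6]1[CH2:3][CH:4]=[CH:9][C@@H:1](C#N)[O:5]1`

`N#C/[CH:1]=[CH:9]/[CH:4]=[CH2:3].C1CC1[CH:6]=[O:5]>>N#C[C@H:1]1[CH:9]=[CH:4][CH2:3][C@H:6](C2CC2)[O:5]1`

The two reactions shown share their class: either one, taken from left to right as drawn, is a hetero-Diels-Alder reaction of a diene with a heterodienophile.

In both reactions the left-hand side holds the same diene, with a cyano group on C1 and a methylene end at C3, and an aldehyde whose carbonyl group joins C6 to O5. The right-hand side of each reaction is one molecule, built on a six-membered ring of O5, C1, C9, C4, C3 and C6. For the isopropyl member and the cyclopropyl member alike, the right-hand side has two bonds that the left-hand side lacks: C3-C6 forms between the methylene end of the diene and the carbonyl carbon, and C1-O5 forms between the cyano-bearing carbon and the carbonyl oxygen. No bond between two atoms is gone outright; three double bonds are gone as double bonds. C3-C4 drops to a single bond, C9-C1 drops to a single bond, and C6-O5 drops to a single bond, while C4-C9 rises to a double bond. The one changed group is the substituent on C6: an isopropyl group in the isopropyl member, a cyclopropyl group in the cyclopropyl member. On each side it stands directly on an atom whose bonds change: on the left-hand side C6 is the carbonyl carbon, and on the right-hand side it is the ring carbon bonded to O5 and C3.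

Lower means further towards the negative; at 1.0 kcal/mol or less apart, two reaction energies are too close to call; only the medium changes; the reaction energies stay electronic and at B3LYP-D3(BJ)/def2-SVP; the structures of reactants and products were optimised once, in the gas phase, and both media use them; right-hand side less left-hand side, taken between the separate, relaxed molecules of the two sides: that is either member's reaction energy.

The reaction energies in the gas phase are -20.3 kcal/mol (the isopropyl member) and -17.6 kcal/mol (the cyclopropyl member); the isopropyl member's reaction energy is the lower of the two, by 2.7 kcal/mol.

The isopropyl member's reaction energy in a conductor-like polarizable continuum model of acetonitrile amounts to -16.7 kcal/mol, the cyclopropyl member's to -13.9 kcal/mol; the isopropyl member's reaction energy is the lower of the two, by 2.8 kcal/mol.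

The difference, the cyclopropyl member's reaction energy less the isopropyl member's, is what a formal exchange would cost or give: the cyclopropyl member's reaction forwards together with the isopropyl member's backwards.

The step from the gas phase to the conductor-like model of acetonitrile changes the reaction energy of the isopropyl member by +3.6 kcal/mol and that of the cyclopropyl member by +3.7 kcal/mol; with its sign, the difference is +2.7 kcal/mol before and +2.8 kcal/mol after the change, 0.1 kcal/mol apart.

From 470 reactions of this class 479 pairs were formed and counted: this change of medium shifts a reaction energy by 2.1 kcal/mol and the difference within a pair by 0.6 kcal/mol, median sizes; in eight pairs out of ten the difference changes by at most 1.3 kcal/mol; a lower member can be named in the gas phase in 337 pairs: in the conductor-like model of acetonitrile the same member is lower in 318, the other in 1, and the call is too close in 18; this pair was itself counted.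

For one more pair from the class, no correction is applied: the difference in the gas phase is taken over in the conductor-like model of acetonitrile, and eight times out of ten that misses by 1.3 kcal/mol or less; of the 337 ranked pairs the ranking survives in 318; for a single reaction energy the median shift is 2.1 kcal/mol, two times the difference's 0.6 kcal/mol or more; the accuracy of the continuum model is not what these counts test.

The rule, applied to this pair, misses by 0.1 kcal/mol, within the 1.3 kcal/mol allowed; the ranking is the same both times: the isopropyl member lies lower in the gas phase and in the conductor-like model of acetonitrile.

How often such an estimate holds was counted on some computed cases of the class; for further cases it may hold less often.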